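`C[C:6]1=[CH:7][CH2:9][CH:3]=[C:11](c2ccc(Br)cc2)[CH2:1]1`

If the 4-bromophenyl group on C11 of this cyclohexadiene is replaced by a trimethylsiloxy group, what happens to the barrier for losing a hydrogen molecule?

Good question; begin with what the drawings tell you. The two reactants are `C[C:6]1=[CH:7][CH2:9][CH:3]=[C:11](c2ccc(Br)cc2)[CH2:1]1` and `C[C:6]1=[CH:7][CH2:9][CH:3]=[C:11](O[Si](C)(C)C)[CH2:1]1`, and each is a six-membered ring with C6-C7 and C3-C11 drawn as double bonds. The reacting carbons are C1, which bears H1, and C9, which bears H9, and they face each other across the ring. In the step, H9-H1 forms while H9-C9 and C1-H1 break, leaving a benzene ring. Both members carry a methyl group on C6, which is joined to C1. The group that varies stands on C11, and C11 is joined to C1 as well. So the change sits next to a reacting carbon.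

Next comes what one would expect from the structures alone. The forecaster mistakenly reasoned that the oxygen on C11 would feed electron density through the C3-C11 double bond into C1, when that bond in fact carries the density to C3. It expected this supposed donation into C1 to stabilize the breaking of C1-H1. The forecaster expected the 4-bromophenyl group to stabilize mainly the reactant through conjugation. The forecaster concluded that the trimethylsiloxy member would have the lower barrier, and it guessed a size for that gap.

Unless something else is named, an energy here is an electronic energy at ωB97M-V/def2-TZVP on geometries from B3LYP-D3(BJ)/def2-SVP in the gas phase, and a barrier is counted from the minimum at the reactant end of the path. The blind forecast that the trimethylsiloxy member would have the lower barrier does not hold: the barrier in electronic energy above the minimum at the reactant end of the path at ωB97M-V/def2-TZVP//B3LYP-D3(BJ)/def2-SVP in the gas phase for the trimethylsiloxy member, 52.7 kcal/mol, is higher than that for the 4-bromophenyl member, 50.1 kcal/mol. As for the size of the gap, the blind forecast of 1.5 kcal/mol for the gap by which the trimethylsiloxy member would lie below the other, both barriers taken in electronic energy above the minimum at the reactant end of the path at ωB97M-V/def2-TZVP//B3LYP-D3(BJ)/def2-SVP in the gas phase, came out 4.1 kcal/mol too large. Read from one member to the other, the barrier in electronic energy above the minimum at the reactant end of the path at ωB97M-V/def2-TZVP//B3LYP-D3(BJ)/def2-SVP in the gas phase of the 4-bromophenyl member lies 2.6 kcal/mol below that of the trimethylsiloxy member.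

Now step inside the two transition states, taking each bond in turn. By bond order is meant the Wiberg bond order in the IAO basis, at B3LYP-D3(BJ)/def2-SVP. The varied group stands next to C1. The bond to ask about next is C1-H1, and beside it H9-C9 on the opposite carbon. Start with the lengths. H9-C9 at the transition state of the 4-bromophenyl member, 1.51 Å, and C1-H1, 1.50 Å, are about the same. Turning to the other member, H9-C9 at the transition state of the trimethylsiloxy member, 1.51 Å, and C1-H1, 1.50 Å, are about the same.

How far along is each of these bonds? At the transition state of the 4-bromophenyl member, H9-C9 and C1-H1 are about equally far along. At the transition state of the trimethylsiloxy member, H9-C9 and C1-H1 are about equally far along.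

Now set the two members beside each other across all three reacting bonds, H9-H1 included. The two members are about the same in the H9-H1 distance, the H9-C9 distance, the C1-H1 distance, the share of its change in bond order that H9-H1 has made, the share of its change in bond order that H9-C9 has made and the share of its change in bond order that C1-H1 has made, all at the transition state.

Where along the path does the saddle point sit? The transition state is central in both members.

And where does the step end? The reaction energy in electronic energy between the minima at the two ends of the path at ωB97M-V/def2-TZVP//B3LYP-D3(BJ)/def2-SVP in the gas phase for the trimethylsiloxy member, 2.1 kcal/mol, is higher than that for the 4-bromophenyl member, 0.6 kcal/mol.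

One last pair of barriers lets you see how far the effect hangs on the method. The 4-bromophenyl member has a 46.5 kcal/mol barrier in electronic energy above the minimum at the reactant end of the path at B3LYP-D3(BJ)/def2-SVP in the gas phase for the 4-bromophenyl member. The trimethylsiloxy member has a 48.7 kcal/mol barrier in electronic energy above the minimum at the reactant end of the path at B3LYP-D3(BJ)/def2-SVP in the gas phase for the trimethylsiloxy member.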